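`C[C@@:3]1(c2ccncc2)[CH:5]=[CH:4][O:2]1`

C3 carries a methyl group and a pyridine ring, and its neighbours in the ring, O2 and C5, lead round to C4; C5 and C4 each carry one hydrogen: `C[C@@:3]1(c2ccncc2)[CH:5]=[CH:4][O:2]1>>C/[C:3](c1ccncc1)=[CH:5]/[CH:4]=[O:2]`. The step drawn here, read from left to right, is a four-electron ring opening of a 2H-oxete. The pyridine ring is joined to C3 through the carbon opposite its nitrogen. The reactant is a four-membered ring of O2, C3, C5 and C4, with a double bond between C5 and C4, and C3 is drawn as a stereocentre with one defined configuration. The product is an open chain, an aldehyde with C4 as its carbonyl carbon and O2 as its oxygen. The O2-C3 bond breaks. O2-C4 rises to a double bond. C4-C5 drops to a single bond. C5-C3 rises to a double bond, and C3 is a stereocentre no longer. This new double bond is drawn with the pyridine ring on the same side as C4 and the methyl group on the opposite side. As its zero a barrier has the reactant at its lowest located minimum; one level serves throughout, B3LYP-D3(BJ)/def2-SVP, and the energies are electronic; nothing was optimised in a solvent model: the gas-phase geometries are kept, and the energy in such a model is computed on them as they are. This step's barrier stands at 22.7 kcal/mol in the gas phase and at 21.7 kcal/mol in a conductor-like polarizable continuum model of toluene; that makes a shift of -1.0 kcal/mol. Looking at all 318 counted steps of this class, the median of the shifts is -0.9 kcal/mol, and -1.3 kcal/mol to -0.4 kcal/mol is the span of eight in ten; this step belongs to those counted and lies within that span. If a further step of this class is in question, the barrier in the conductor-like model of toluene is estimated as the one in the gas phase less 0.9 kcal/mol; that estimate has a margin of 0.5 kcal/mol, the span's greatest distance from the median; the margin takes up the spread of the shift: how near a continuum model comes to a real solvent is another matter; with 0.5 kcal/mol of margin on 0.9 kcal/mol, eight cases of ten share the sign of the shift, while its size runs from -1.3 kcal/mol to -0.4 kcal/mol. Worked through for this step, 22.7 kcal/mol less 0.9 kcal/mol equals 21.8 kcal/mol; the calculation in the conductor-like model of toluene gives 21.7 kcal/mol, and that leaves 0.1 kcal/mol, inside the margin; with nothing taken off the gap would be 1.0 kcal/mol.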